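Which bonds between the labelled atoms have to be made and broken in `C[C:3]1(C)[O:5][CH:8]=[C:7]1C(F)F>>C[C:3](C)=[C:7](C(F)F)[CH:8]=[O:5]`? The step drawn here, read from left to right, is a four-electron ring opening of a 2H-oxete. O5-C3 breaks, and no new bond joins two atoms that are unbonded in the reactant. O5-C8 rises to a double bond, C7-C3 rises to a double bond, and C8-C7 drops to a single bond. The reactant is a four-membered ring of O5, C3, C7 and C8, and its one drawn double bond joins C7 to C8. C3 carries two methyl groups, C7 carries the difluoromethyl group, and C8 carries one hydrogen, while O5 bears no substituent and links C3 to C8. The product is an open-chain unsaturated aldehyde: C8 is the aldehyde carbon, attached to C7, and O5 is its carbonyl oxygen. A barrier is counted from the reactant at its lowest located minimum; the level is B3LYP-D3(BJ)/def2-SVP throughout, and the kind of energy is electronic; the geometries are those optimised in the gas phase, and a solvent model enters by single-point energies on them. This step's barrier is 22.8 kcal/mol in the gas phase and 20.8 kcal/mol in a conductor-like polarizable continuum model of acetonitrile, and the shift is -2.0 kcal/mol. Across the 318 steps counted in this class, the median shift of the barrier is -1.7 kcal/mol; eight of ten lie between -2.4 kcal/mol and -0.8 kcal/mol; this step belongs to those counted and lies within that span. With a further step of the class in view, the estimate of the barrier in the conductor-like model of acetonitrile is the value in the gas phase less 1.7 kcal/mol, the margin being 0.9 kcal/mol, the span's greatest distance from the median; the margin speaks of the shift alone and leaves open whether the continuum model is right; the margin of this class is larger than half of its median shift (0.9 kcal/mol against 1.7 kcal/mol): in eight of ten counted steps the barrier shifts the same way, by -2.4 kcal/mol at one end and -0.8 kcal/mol at the other. Worked through for this step, 22.8 kcal/mol less 1.7 kcal/mol equals 21.1 kcal/mol; the barrier computed in the conductor-like model of acetonitrile is 20.8 kcal/mol; the two lie 0.3 kcal/mol apart, inside the margin; without the 1.7 kcal/mol of the rule the gap is 2.0 kcal/mol.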